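Problem. For the step `C[N@@+:2]1([CH2:7]C)[C:5](=O)C[CH-:9]1>>C[N:2]1[C:5](=O)C[CH:9]1[CH2:7]C`, how high is the barrier, and where between reactant and product does the transition state lie? On the convention of the answer: what follows is electronic energy at B3LYP-D3/TZVP in the gas phase wherever nothing else is named, with each barrier counted from the reactant as the data set optimised it on its own. The energies are the RGD1 data set's own, at B3LYP-D3/TZVP; the set assigned the saddle point to this reaction with a trained classifier and reports no path followed from it at a DFT level; bond orders and charges are ours, at B3LYP-D3(BJ)/def2-SVP on the data set's geometries. The data set lists this step in the opposite direction: the side told here as the reactant is the one that it lists as the product, and the barrier told here is counted from the data set's own energies of the saddle point and of that side.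

Solution. Read the drawn structures. The reactant `C[CH2:7][N@@+:2]1(C)[CH-:9]C[C:5]1=O` is a four-membered ring that holds N2, the carbonyl carbon C5, a methylene group and C9. N2 carries a formal positive charge and two groups outside the ring, a methyl group and an ethyl group whose nitrogen-bound carbon is C7. C9 is the ring neighbour of N2 and carries a formal negative charge. In the product `C[CH2:7][CH:9]1C[C:5](=O)[N:2]1C` both formal charges are gone, N2 keeps its methyl group, and the ethyl group stands on C9. So two bonds change as drawn: C7-N2 breaks and C9-C7 forms. The three atoms N2, C7 and C9 are the reacting atoms, and at the transition state they make a ring of three.

What would one estimate from the structures alone? The forecaster reasoned that the negative charge on C9 has no stabilising neighbour, so that the reactant should be high in energy. It reasoned that the product should be well below it, since both formal charges disappear. The forecaster pictured C7 bridging N2 and C9 in a three-centre arrangement, bound to both. From the large release of energy it concluded that the old bond should be stretched only a little and that the new contact should still be long. The forecaster thought that a primary ethyl group could not spread charge or spin well, and it expected this to keep the barrier at a middling value.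

Now the energies. For the balance between the two sides the calculation gives a reaction energy of -73.6 kcal/mol in electronic energy at B3LYP-D3/TZVP in the gas phase (between the molecules of the two sides, each as the data set optimised it on its own). For the climb to the saddle point the calculation gives a barrier of 47.1 kcal/mol in electronic energy at B3LYP-D3/TZVP in the gas phase (above the reactant as the data set optimised it on its own). On the height of the barrier: the blind forecast of 22.0 kcal/mol for the barrier in electronic energy at B3LYP-D3/TZVP in the gas phase (above the reactant as the data set optimised it on its own) lies 25.1 kcal/mol under the calculated value. For the way back the calculation gives a 120.7 kcal/mol reverse barrier in electronic energy at B3LYP-D3/TZVP in the gas phase (above the product as the data set optimised it on its own).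

Next the geometry of the three-membered arrangement. The calculated saddle point shows 1.90 Å for C7-N2 and 2.20 Å for C9-C7 at the transition state. On the breaking bond: the forecast of 2.05 Å for C7-N2 is 0.15 Å longer than the calculated value and counts as a hit. On the forming bond: the forecast of 2.35 Å for C9-C7 is 0.15 Å longer than the calculated value and counts as a hit.

How far have the two bonds changed at the saddle point? A word on the measures used: the charges are IAO charges and the bond orders are of Wiberg's kind, in the IAO basis, at B3LYP-D3(BJ)/def2-SVP on the data set's geometries. The calculation finds C7-N2 with a bond order of 0.46 at the transition state and C9-C7 with a bond order of 0.37. On each bond's share of its change: C7-N2 has made 52% of its change in bond order, and C9-C7 has made 35% of its change in bond order. Averaged over the pair, the two forming and breaking bonds have made 43% of their change in bond order on average. On the position that the problem asks for: the saddle point is central.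

Where does the charge sit in that picture? The calculation finds C9 with a charge of -0.36 e at the transition state, C7 with a charge of -0.07 e and N2 with a charge of -0.13 e. The ring bond from nitrogen to the carbonyl carbon is drawn single on both sides, and the calculation finds N2-C5 with a bond order of 1.04.

The answer: a barrier of 47.1 kcal/mol in electronic energy at B3LYP-D3/TZVP in the gas phase (above the reactant as the data set optimised it on its own); a central transition state.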